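In the diazo compound `C[C:1](C)=[N+:5]=[N-:2]`, C1 carries two methyl groups and is bonded to N5, which in turn is bonded to the terminal N2. In the alkene `COC[CH:4]=[C:7](C)C`, C7 carries two methyl groups, while C4 carries one hydrogen and a methoxymethyl group. The reaction as drawn is `C[C:1](C)=[N+:5]=[N-:2].COC[CH:4]=[C:7](C)C>>COC[C@H:4]1[N:2]=[N:5][C:1](C)(C)[C:7]1(C)C`. As drawn, from left to right, this step is a 1,3-dipolar cycloaddition of a diazo compound to an alkene. C1-C7 forms and N2-C4 forms, C1-N5 drops to a single bond, and C7-C4 drops to a single bond. The product `COC[C@H:4]1[N:2]=[N:5][C:1](C)(C)[C:7]1(C)C` holds a five-membered ring made of C1, N5, N2, C4 and C7, and C1 and C7 each keep their two methyl groups in it.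

The forecaster reasoned that the two methyl groups on C1 would make the dipole nucleophilic. The forecaster judged that the groups on C7 and C4 would make the alkene electron-rich and unactivated. Such a pair should have only a weak orbital interaction. It reasoned further that a new bond between two carbons that each bear two methyl groups should push the barrier up again. For the energy of the whole step, the forecaster reasoned that exchanging two pi bonds for two new single bonds should release much energy. The forecaster expected the substituted ring to give some of that back. It reasoned that the diazo carbon would also lose the stabilisation of its alkyl groups. The step would then stay downhill, though less so than with partners that carry fewer groups.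

The height of the climb is the first number to settle. In what follows, energies are given in electronic energy at ωB97M-V/def2-TZVP//B3LYP-D3(BJ)/def2-SVP in the gas phase and a barrier is counted from the separated molecules, unless something else is named. The calculation finds a barrier that comes to 15.2 kcal/mol in electronic energy above the separated molecules at ωB97M-V/def2-TZVP//B3LYP-D3(BJ)/def2-SVP in the gas phase. As for the height of this climb, the blind forecast of 29.0 kcal/mol for the barrier in electronic energy above the separated molecules at ωB97M-V/def2-TZVP//B3LYP-D3(BJ)/def2-SVP in the gas phase was 13.8 kcal/mol too high.

The separated molecules are one starting point for the count. The two partners also form a complex at the reactant end of the path, and that minimum is a second one. Counted from there, the same saddle point has a barrier that comes to 20.7 kcal/mol in electronic energy above the complex of the two partners at ωB97M-V/def2-TZVP//B3LYP-D3(BJ)/def2-SVP in the gas phase.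

The same geometries can then be taken to other levels. Side by side, the barrier in electronic energy above the separated molecules in the gas phase, always with the saddle point and the minima on both sides as optimised at B3LYP-D3(BJ)/def2-SVP, comes to 10.7 kcal/mol at B3LYP-D3(BJ)/def2-SVP, 11.0 kcal/mol at PBE0-D3(BJ)/def2-SVP, 14.6 kcal/mol at PBE0-D3(BJ)/def2-TZVP, 14.1 kcal/mol at ωB97X-D/def2-SVP and 15.2 kcal/mol at ωB97M-V/def2-TZVP. Each of these values can also be read as a shift. With B3LYP-D3(BJ)/def2-SVP as the reference, PBE0-D3(BJ)/def2-SVP//B3LYP-D3(BJ)/def2-SVP moves the barrier, counted from the separated molecules, by no more than 0.3 kcal/mol, in electronic energy in the gas phase: the two values count as about the same. Next, with B3LYP-D3(BJ)/def2-SVP as the reference, ωB97X-D/def2-SVP//B3LYP-D3(BJ)/def2-SVP gives a barrier, counted from the separated molecules, that is 3.4 kcal/mol higher, in electronic energy in the gas phase. Finally, with B3LYP-D3(BJ)/def2-SVP as the reference, PBE0-D3(BJ)/def2-TZVP//B3LYP-D3(BJ)/def2-SVP gives a barrier, counted from the separated molecules, that is 3.9 kcal/mol higher, in electronic energy in the gas phase.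

There remains the place where the step leads. The path first shows a reaction energy of -25.7 kcal/mol in electronic energy between the minima at the two ends of the path at B3LYP-D3(BJ)/def2-SVP in the gas phase. The same path has a reaction energy of -34.8 kcal/mol in electronic energy between the minima at the two ends of the path at ωB97M-V/def2-TZVP//B3LYP-D3(BJ)/def2-SVP in the gas phase. The two sides show a reaction energy of -41.9 kcal/mol in electronic energy between the separate, relaxed molecules of the two sides at ωB97M-V/def2-TZVP//B3LYP-D3(BJ)/def2-SVP in the gas phase. The blind forecast of -28.0 kcal/mol for the reaction energy in electronic energy between the separate, relaxed molecules of the two sides at ωB97M-V/def2-TZVP//B3LYP-D3(BJ)/def2-SVP in the gas phase was 13.9 kcal/mol too high.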